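`O=[C:8]=[CH:4]Cl.COc1ccccc1[CH:2]=[O:6]`

Two bonds have to be made, C4-C2 and C8-O6, and two double bonds have to end up single, C4-C8 and C2-O6, in this reaction: `O=[C:8]=[CH:4]Cl.COc1ccccc1[CH:2]=[O:6]>>COc1ccccc1[C@@H:2]1[C@@H:4](Cl)[C:8](=O)[O:6]1`. As drawn, from left to right, this step is a [2+2] cycloaddition of a ketene with a carbonyl compound to a beta-lactone.

One molecule is the ketene `O=[C:8]=[CH:4]Cl`. Its central carbon, C8, carries two double bonds, one to an unlabelled oxygen and one to C4. C4 is the end carbon of that chain and bears a chlorine and a hydrogen. The other molecule is the aldehyde `COc1ccccc1[CH:2]=[O:6]`. Its carbonyl carbon, C2, bears a hydrogen and a benzene ring, and O6 is the carbonyl oxygen. On that ring, a methoxy group stands on the carbon next to the one that holds C2.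

C4 bonds to C2, and C8 bonds to O6. The C4-C8 double bond drops to a single bond. The C2-O6 double bond drops to a single bond. The double bond from C8 to its unlabelled oxygen stands on both sides of the arrow, as do the carbon-chlorine bond on C4 and the methoxy group on the benzene ring.

The product `COc1ccccc1[C@H:2]1[O:6][C:8](=O)[C@@H:4]1Cl` has one new ring, four-membered, made of three carbons and one oxygen. In it, C8 is the lactone carbonyl carbon, bonded to O6; C4 bears the chlorine and a hydrogen; C2 bears the aryl group and a hydrogen. C2 and C4 are now stereocentres, each drawn with a defined configuration.

Both barriers count from the separated molecules, at B3LYP-D3(BJ)/def2-SVP in the gas phase, with geometries and harmonic frequencies of that level; in this class two molecules meet at the saddle point. Zero-point energy is what a molecule's vibrations keep at absolute zero; a barrier takes in its change from starting point to saddle point. A correction of +1.6 kcal/mol leads from 6.5 kcal/mol in electronic energy to 8.1 kcal/mol with zero-point energy. 380 reactions counted for the class: a median correction of +1.6 kcal/mol, four in five between +1.2 kcal/mol and +1.9 kcal/mol. A margin of 0.4 kcal/mol around the electronic barrier plus 1.6 kcal/mol took in at least four in five of these reactions: keep it for a further reaction. 6.5 kcal/mol plus 1.6 kcal/mol makes 8.1 kcal/mol; computed: 8.1 kcal/mol; the gap, 0.0 kcal/mol, lies inside the margin.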